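Looking at the two structures, the forecaster thought at once of the substituents and of how they should steer the electrons.

What is on the page? The reaction is `CC(=O)[CH:2]=[N+:7]=[N-:8].CCS[CH:9]=[CH2:4]>>CCS[C@H:9]1[C@@H:2](C(C)=O)[N:7]=[N:8][CH2:4]1`. As drawn, from left to right, this step is a 1,3-dipolar cycloaddition of a diazo compound to an alkene. Partner A is `CC(=O)[CH:2]=[N+:7]=[N-:8]`, which bears C2, N7 and N8, and partner B is `[CH2:4]=[CH:9]SCC`, which bears C4 and C9. C2 carries the acetyl group, C9 carries the ethylthio group, and C4 is the unsubstituted end of the alkene. N7 stands in the middle of the chain of three atoms, and N8 is its free end. C2-C9 and N8-C4 are the two bonds that form, and a five-membered ring closes that holds a nitrogen-nitrogen double bond.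

What should the substituents do? The forecaster reasoned that the acetyl group on C2 would draw electron density out of the dipole and would make N8 the electrophilic end. It expected the ethylthio group on C9 to donate into the alkene and to make C4 the nucleophilic site. The forecaster inferred that the pairing of N8 with C4 should be the strong one. It reasoned that any charge on C9 would find help from sulfur and any charge on C2 would find help from the acetyl group.

What should the saddle point look like? The forecaster expected N8-C4 to be clearly shorter than C2-C9 at the transition state. The forecaster concluded that a structure with one bond short, the other long and the ring still open should be central. It judged that the electronic pairing of the two partners should keep the barrier down.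

Now the new bonds, one at a time, beginning at the nitrogen end. The optimised structure has N8-C4 measuring 2.08 Å at the transition state, beside N8-C4 measuring 1.48 Å at the product end of the path. The blind forecast of 2.10 Å for N8-C4 at the transition state is 0.02 Å longer than the calculated value and counts as a hit.

The carbon end comes next. Here the saddle point shows C2-C9 measuring 2.29 Å, beside C2-C9 measuring 1.55 Å at the product end of the path. The blind forecast of 2.60 Å for C2-C9 at the transition state is 0.31 Å longer than the calculated value.

How far have the bonds come at that point? Charges are IAO charges and bond orders are Wiberg bond orders in the IAO basis, at B3LYP-D3(BJ)/def2-SVP. The new bonds carry a C2-C9 bond order of 0.34 at the transition state and an N8-C4 bond order of 0.42. Of the bonds already drawn in the two partners, the same structure has a C2-N7 bond order of 1.20, a C9-C4 bond order of 1.49 and an N7-N8 bond order of 2.24. C2-C9 has covered 35% of the way to its product bond order, and N8-C4 has covered 42% of the way to its product bond order. The two forming bonds have made 39% of their change in bond order on average, and the calculation puts a synchronicity of 0.92 at the transition state on this structure. The blind forecast that the transition state would be central does not hold: the saddle point is early.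

Which pair of frontier orbitals stands closer, and where does the charge go? The gap from the HOMO of partner B to the LUMO of partner A at B3LYP-D3(BJ)/def2-SVP, 3.7 eV, is smaller than the gap from the HOMO of partner A to the LUMO of partner B at B3LYP-D3(BJ)/def2-SVP, 6.9 eV. Across the two partners, partner B has given up 0.03 e of charge at the transition state, and partner A has taken up 0.03 e of charge at the transition state.

What does it cost to bring the two molecules into this shape? Unless something else is named, an energy here is an electronic energy at ωB97M-V/def2-TZVP on geometries from B3LYP-D3(BJ)/def2-SVP in the gas phase and a barrier is counted from the separated molecules. For the partners taken one by one, the electronic distortion energy of partner A at B3LYP-D3(BJ)/def2-SVP in the gas phase, 26.6 kcal/mol, is larger than that of partner B, 10.1 kcal/mol. The 26.6 kcal/mol of electronic energy to distort partner A, the 10.1 kcal/mol of electronic energy to distort partner B and the electronic interaction energy of -22.2 kcal/mol between them add up to the barrier of 14.5 kcal/mol in electronic energy above the separated molecules at B3LYP-D3(BJ)/def2-SVP in the gas phase.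

What shape has the path as a whole? The path runs in one stage, and it ends in a reaction energy that comes to -30.7 kcal/mol between the separate, relaxed molecules of the two sides, in electronic energy at ωB97M-V/def2-TZVP//B3LYP-D3(BJ)/def2-SVP in the gas phase.

How high is the climb, then? The calculation arrives at a barrier of 20.1 kcal/mol above the separated molecules, in electronic energy at ωB97M-V/def2-TZVP//B3LYP-D3(BJ)/def2-SVP in the gas phase. The blind forecast of 16.0 kcal/mol for the barrier in electronic energy above the separated molecules at ωB97M-V/def2-TZVP//B3LYP-D3(BJ)/def2-SVP in the gas phase lies 4.1 kcal/mol under the calculated value.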